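Here is the drawing: `Brc1ccc(N2CCN(Cc3ccccc3)CC2)[c:5]([NH:4][C:1]([c:6]2c3ccccc3cc[cH:7]2)=[O:8])[cH:3]1`. I start at the far end, at the benzyl group, whose methylene sits on a nitrogen of the piperazine ring. Across that ring, the other nitrogen is bonded to a benzene ring. That benzene ring also carries bromine, and C3 stands between C5 and the bromine-bearing carbon. C5, next door to the piperazine-bearing carbon, holds N4, and here the walk reaches the moving part. N4 has H4 on it and is bonded to C1. C1 carries O8 and C6, a naphthalene carbon with C7 as its neighbour on one side and a ring-fusion carbon on the other.

What happens here is a turn about the carbon-nitrogen bond of an N-aryl amide. C5 and H4 sit on the nitrogen end of the axis, O8 and C6 on the carbon end. Both geometries and energies were obtained with OrbMol v2, a neural network potential. The drawing gives the connections and leaves the shape open. Which group faces O8 at each end of the path? How far do the torsions travel? Does the axis stretch, and does the carbonyl respond? Does N4 stay flat or fold? Do the rings stay put? How tall is the climb, and how do the end forms compare?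

Taking these in order, start with the sides. C5 and H4 trade places: C5 is on the side of O8 in the starting form, H4 in the final form. The torsion angle O8-C1-N4-H4 reads 69° at the top of the barrier, against about 165° in the starting form and about 15° in the final form. The torsion angle O8-C1-N4-C5 is about -10° in the starting form, -63° at the top of the barrier and about -160° in the final form. At the top of the barrier both groups on N4 lean toward O8, one on each face of the carbonyl plane.

Now for the bonds at the centre. C1-N4 is 1.44 Å at the top of the barrier, against 1.37 Å in the starting form and 1.37 Å in the final form. C1-O8 runs from 1.21 Å in the starting form to 1.20 Å at the top of the barrier and to 1.22 Å in the final form. In the starting form the angle sum at N4 is 359°, at the top of the barrier about 340°, in the final form 360°. Only one of the two ways over the top was computed.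

Each end of the axis bears a ring: the benzene ring hangs from N4 through N4-C5, and the naphthalene hangs from C1 through C1-C6. A turn about N4-C5 comes with the motion. At the top of the barrier the departure from flat about N4-C5 comes to about 25°; it is about 15° in the starting form and about 30° in the final form. A turn about C1-C6 comes with the motion. At the top of the barrier the departure from flat about C1-C6 comes to about 20°; it is about 65° in the starting form and about 55° in the final form.

OrbMol v2 approximates ωB97M-V with def2-TZVPD. That leaves the energies. The measure is gas-phase electronic energy, from the starting minimum. The path begins with a climb of 9.6 kcal/mol to the saddle point. The barrier comes from a single starting conformer. The end minus the start is 0.8 kcal/mol, too little to call one the lower.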